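Let us begin with what the forecaster could see, and what it could not. It had the two structures, the bonds that change, the level, the medium and the question, and it had no number from the calculation. You can stand exactly where it stood, so here is the step: `C/[CH:4]=[CH:1]/[C:8](C(F)(F)F)=[CH:6]\[CH3:7]>>C[CH2:4]/[CH:1]=[C:8](/C(F)(F)F)[CH:6]=[CH2:7]`

The step drawn here, read from left to right, is a [1,5]-sigmatropic hydrogen shift.

Read the drawing with me. C7 is a methyl carbon carrying H7, and it is joined to C6. C6 is double-bonded to C8, C8 is single-bonded to C1, and C1 is double-bonded to C4. C4 carries a methyl group, and C8 carries the trifluoromethyl group. What has to change? H7-C7 breaks and H7-C4 forms. In the drawing, C6-C8 and C1-C4 each drop to a single bond, while C7-C6 and C8-C1 each rise to a double bond.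

What would you guess from this alone? The forecaster pictured H7 bridging C7 and C4. The forecaster reasoned that the trifluoromethyl group would sit in the middle of the array and take no part in the bonding change. The forecaster expected that group to nudge the barrier a little upward. The transition state should be central, with H7 nearly equidistant from the two ends of the chain. The forming bond should be slightly shorter than the breaking one.

Now you leave the structures and turn to the calculation. Before any energy appears, you need the terms: the setting, unless another is named: electronic energy, ωB97M-V/def2-TZVP//B3LYP-D3(BJ)/def2-SVP, the gas phase, with a barrier measured from the minimum at the reactant end of the path. How do the two ends of the path compare? The calculation gives a 3.4 kcal/mol reaction energy between the minima at the two ends of the path, in electronic energy at ωB97M-V/def2-TZVP//B3LYP-D3(BJ)/def2-SVP in the gas phase. And how high is the climb? The computed path has a 39.6 kcal/mol barrier above the minimum at the reactant end of the path, in electronic energy at ωB97M-V/def2-TZVP//B3LYP-D3(BJ)/def2-SVP in the gas phase. The blind forecast of 37.0 kcal/mol for the barrier in electronic energy above the minimum at the reactant end of the path at ωB97M-V/def2-TZVP//B3LYP-D3(BJ)/def2-SVP in the gas phase turned out 2.6 kcal/mol too low.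

Next, follow the hydrogen itself. It begins its journey with H7-C7 measuring 1.10 Å at the reactant end of the path. The optimised saddle point has H7-C7 measuring 1.45 Å at the transition state. The forecast of 1.45 Å for H7-C7 turned out exactly right, which counts as a hit.

What about the carbon that receives it? Here the same structure has H7-C4 measuring 1.43 Å. The forecast of 1.41 Å for H7-C4 turned out 0.02 Å too short, which counts as a hit. The path finishes with H7-C4 measuring 1.10 Å at the product end of the path. Now set the two partners of the hydrogen side by side. H7-C4 at the transition state, 1.43 Å, and H7-C7, 1.45 Å, are about the same.

Lengths are one view of the saddle point, and electrons give you another. One word on terms: by bond order is meant the Wiberg bond order in the IAO basis, by charge the IAO charge, at B3LYP-D3(BJ)/def2-SVP. Around the hydrogen you find an H7-C7 bond order of 0.45 at the transition state and an H7-C4 bond order of 0.47. What has the carbon chain done meanwhile? Near C7 it carries a C7-C6 bond order of 1.41 beside a C6-C8 bond order of 1.41. On the other side of C8 stand a C8-C1 bond order of 1.43 and a C1-C4 bond order of 1.36.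

Is the travelling hydrogen charged along the way? The calculation assigns 0.14 e on H7 at the reactant end of the path and 0.14 e on H7 at the transition state. At the carbon giving it up, you read -0.39 e on C7 at the reactant end of the path and -0.34 e on C7 at the transition state. At the carbon taking it up, the values are -0.10 e on C4 at the reactant end of the path and -0.18 e on C4 at the transition state.

How does the whole change unfold? Along the path the bonds change in one stage. And how far have the two bonds to hydrogen come at the saddle point? H7-C7 stands at 53% of its change in bond order at the transition state, and H7-C4 stands at 49% of its change in bond order. The two forming and breaking bonds have made 51% of their change in bond order on average, with a synchronicity of 0.96 at the transition state.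

So what is the look of the transition state? The blind forecast that the transition state would be central holds: this is a central transition state.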